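Faced with `[O:7]([CH2:5][CH:4]=[CH2:6])[C:9]1C(C)([C@](C)([C@H](O)[CH:1]=1)C1C(=O)C=C(C)C(=O)C=1)C>>CC1=CC(C([C@]2(C)C([C:9](=[O:7])[C@@H:1]([C@H]2O)[CH2:6][CH:4]=[CH2:5])(C)C)=CC1=O)=O`, the forecaster thought of a single concerted event. This is the Claisen rearrangement of an allyl enol ether.

What do the structures show? The reactant holds a five-membered carbocycle. O7 joins C9 to the allyl chain of C5, C4 and C6, and C9 is doubly bonded to C1. In the product C6-C1 forms and C5-O7 breaks. O7-C9 turns into a double bond and C9-C1 becomes single. At the other end of the chain, C4-C5 becomes a double bond and C6-C4 drops to a single bond.

How high should the barrier be? The forecaster reasoned that nothing would assist the step, with no catalyst and no charge at work. The forecaster reasoned that the alkyl substituent on C9 would stabilise the developing carbonyl-like fragment and lower the barrier slightly. The forecaster reasoned that the quaternary centre bearing the quinone would hinder the approach of the allyl group to C1. The hydroxyl group might offer a small stabilising contact, though the forecaster judged it not decisive. These effects were expected to largely offset one another and leave a slight net lowering.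

How long should the two changing bonds be at the transition state? Bond breaking was expected to stand ahead of bond making. C5-O7 should be strongly stretched, and C6-C1 should remain long. The forecaster reasoned that the donor character of the ring enol ether and the hindered approach to C1 should open the structure slightly beyond that of the parent.

Now the calculation. The coordinates and energies rest on OrbMol v2, which is a neural network potential. Throughout, numbers mean gas-phase electronic energy, counted from the reactant-side minimum.

What about the energy? The step has a -19.1 kcal/mol reaction energy, from the first minimum to the last. The climb comes out as a barrier of 33.1 kcal/mol. The blind forecast of 28.0 kcal/mol for the barrier lies 5.1 kcal/mol under the calculated value. A single initial conformer stands behind the barrier.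

How far have the bonds changed at the transition state? Wiberg bond orders were taken from GFN2-xTB. The two drawn bonds carry a bond order of 0.35 for C6-C1 at the saddle point and a bond order of 0.43 for C5-O7. On the enol ether side the computation finds a bond order of 1.42 for C9-C1 and a bond order of 1.41 for O7-C9. The allyl chain shows a bond order of 1.40 for C4-C5 and a bond order of 1.52 for C6-C4.

What are the lengths? The new bond appears with C6-C1 at 1.53 Å at the path's end and C6-C1 at 2.20 Å in the transition structure. The forecast of 2.33 Å for C6-C1 is 0.13 Å longer than the calculated value. The bond that breaks appears with C5-O7 at 1.43 Å at the path's reactant end and C5-O7 at 1.90 Å at the transition state. The forecast of 1.98 Å for C5-O7 is 0.08 Å longer than the calculated value. The potential aims to copy ωB97M-V with def2-TZVPD. To agree with DFT on like steps, the energy of the saddle point was lowered by three tenths of a kcal/mol.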